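`C/[N+:5]([O-:9])=[CH:7]/c1ccc(Cl)cc1.C/[CH:6]=[CH:3]/C=O`

Let us start at the board with the bonds. C7-C6 forms and O9-C3 forms, and those are the two new bonds of this step. We draw the two molecules side by side: `C/[N+:5]([O-:9])=[CH:7]/c1ccc(Cl)cc1`, where C7 is doubly bonded to N5 and N5 carries O9 and a methyl group, and `C/[CH:6]=[CH:3]/C=O`, where C6 bears the methyl group and C3 bears the aldehyde group. In the product `C[N:5]1[O:9][C@@H:3](C=O)[C@H:6](C)[C@@H:7]1c1ccc(Cl)cc1` the atoms N5, O9, C3, C6 and C7 are joined in a ring. C7-N5 drops to a single bond, and C6-C3 drops to a single bond as well. The formal charges on N5 and O9 of the starting molecule are gone in the drawn product.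

At the saddle point the reacting atoms form a ring of five atoms, and the approach we have located is the endo one, with the aldehyde partner s-cis. All the structures we use, the saddle point and the minima on both sides of it, were optimised at B3LYP-D3(BJ)/def2-SVP in the gas phase. Two further levels come in as single points only, with nothing optimised anew.

What do we want to know? How high is the barrier at the level of the geometries? What does each of the other two levels give for it? And how exothermic is the ring closure at each of them?

A word on conventions before any energy goes on the board: what follows is electronic energy at B3LYP-D3(BJ)/def2-SVP in the gas phase wherever nothing else is named, with each barrier counted from the separated molecules.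

Now the barriers, one level after another: with the saddle point and the minima on both sides kept as optimised at B3LYP-D3(BJ)/def2-SVP, the barrier in electronic energy above the separated molecules in the gas phase comes to 9.1 kcal/mol at B3LYP-D3(BJ)/def2-SVP, 16.9 kcal/mol at M06-2X/def2-TZVP and 17.2 kcal/mol at ωB97X-D/def2-TZVP.

Next we write the reaction energies under them. The top line on the board holds a -18.3 kcal/mol reaction energy in electronic energy between the separate, relaxed molecules of the two sides at B3LYP-D3(BJ)/def2-SVP in the gas phase. The next line holds a -22.5 kcal/mol reaction energy in electronic energy between the separate, relaxed molecules of the two sides at M06-2X/def2-TZVP//B3LYP-D3(BJ)/def2-SVP in the gas phase. The third line is a -20.4 kcal/mol reaction energy in electronic energy between the separate, relaxed molecules of the two sides at ωB97X-D/def2-TZVP//B3LYP-D3(BJ)/def2-SVP in the gas phase.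

We come to the shifts of the barrier, taking the two single-point levels in the same order. Going from B3LYP-D3(BJ)/def2-SVP to M06-2X/def2-TZVP//B3LYP-D3(BJ)/def2-SVP, in electronic energy in the gas phase, raises the barrier, counted from the separated molecules, by 7.9 kcal/mol. Going from B3LYP-D3(BJ)/def2-SVP to ωB97X-D/def2-TZVP//B3LYP-D3(BJ)/def2-SVP, in electronic energy in the gas phase, raises the barrier, counted from the separated molecules, by 8.1 kcal/mol.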